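Start at the reactant end of the path, with every bond still as drawn in the two molecules. The reaction, with its labels: `[CH:2]#[N+:6][CH2-:8].C[N:9](C)/[CH:7]=[CH:4]/C=O>>C[N:9](C)[C@H:7]1[CH2:8][N:6]=[CH:2][C@@H:4]1C=O`. As drawn, from left to right, this step is a 1,3-dipolar cycloaddition of a nitrile ylide to an alkene.

The ylide on its own: a three-atom chain, C2, N6, C8, that carries nothing but hydrogens. C2 has one and C8 has two. N6 sits in the middle with a formal plus charge and a triple bond to C2, and C8 is a methylene end with the formal minus charge.

Now the alkene. Its double bond is C4-C7, and each end of it has one hydrogen and one group. C7 bears the dimethylamino group through N9, with the two methyl groups on that nitrogen. C4 bears the formyl group. As drawn, these two groups lie trans across C4-C7.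

Pairing up the ends: the methylene end C8 meets C7, the carbon with the dimethylamino group, and C2 meets C4, the carbon with the formyl group. So C8-C7 forms and C2-C4 forms: two new bonds, both between the partners. C4-C7 drops to a single bond. Nothing leaves, and every atom of both molecules ends up in the one product. N9 stays on C7 and the formyl group stays on C4, so each group sits right at one of the new bonds.

The product is a five-membered ring of four carbons and one nitrogen; going round, that is C2, N6, C8, C7, C4. N6 carries a double bond to C2 there, in place of the triple bond of the ylide, and the formal charges on N6 and C8 are gone, so the product is neutral. C8 is a ring methylene and C2 keeps its one hydrogen. C7 and C4 are drawn as stereocentres, each with one hydrogen, its group and two ring neighbours.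

C2-C4 and C8-C7 are the two bonds to watch along the path.

A bond's progress is the share made of its change in Wiberg bond order from end to end of the path; the energies, electronic, in the gas phase, at B3LYP-D3(BJ)/def2-SVP, count from the complex of the two partners. This step's barrier is 17.5 kcal/mol and its reaction energy -41.7 kcal/mol. The saddle point in numbers: C2-C4 2.44 Å (bond order 0.22) and C8-C7 2.26 Å (bond order 0.33). There the two forming bonds have come 29% of their way on the mean; in its class, 166 steps computed alike, the median is 23% and eight of ten lie between 17% and 27%: this step lies over the upper end of that span. Cut in two at their median reaction energy, -61.9 kcal/mol, these steps part so: the more downhill half has its saddle points at a median of 22%, the other half at 24%: in this class the bonds have come less far at the saddle points of the more downhill steps; this step is of the less downhill half. Beside two other classes computed alike, from the most downhill on, each with its median reaction energy and the median of how far the bonds have come at its saddle points: this step's class, 166 steps: -61.9 kcal/mol, 23%; a hetero-Diels-Alder reaction of a heterodiene with an alkene, 165 steps: -29.0 kcal/mol, 35%; a [1,5]-sigmatropic hydrogen shift, 508 steps: -3.4 kcal/mol, 49%. On the same geometries the more reliable ωB97M-V/def2-TZVP puts this step's reaction energy about 10 kcal/mol lower than B3LYP-D3(BJ)/def2-SVP does, which would make it about -52 kcal/mol. At ωB97M-V/def2-TZVP the median reaction energy for this step's class would be about -70 kcal/mol in place of -61.9 kcal/mol.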